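`CC(=O)N[c:7]1o[cH:9][cH:6][cH:4]1.C[N:3]=[O:8]`

What changes when the ethyl group on the furan is swapped for an acetamido group in its reaction with nitrosomethane?

Let us start with what stays the same. In both reactions the partner is `C[N:3]=[O:8]`, and its nitrogen N3 and oxygen O8 add across the two ends of the diene in the furan ring. N3 goes to C9, the ring carbon that carries a hydrogen beside the ring oxygen, and O8 goes to C7. Two bonds form, C9-N3 and C7-O8. In the same step C6-C4 rises to a double bond, C9-C6 and C4-C7 drop to single bonds, and N3-O8 drops to a single bond. At the transition state the reacting atoms form a ring of six atoms, and the shape is endo in both members.

One thing differs, the group on C7. The acetamido member starts from `CC(=O)N[c:7]1[cH:4][cH:6][cH:9]o1`, the ethyl member from `CC[c:7]1[cH:4][cH:6][cH:9]o1`. The group therefore sits directly on an atom that gains a bond. C9, the other end of the diene, carries its hydrogen in both members, and the ring oxygen links it to C7.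

That leaves several open questions. How high is the barrier in each member? What happens at C7-O8, on the carbon that bears the group? What happens at C9-N3, at the other end? Where does each reaction end?

We need a convention for the energies: unless something else is named, an energy here is an electronic energy at ωB97M-V/def2-TZVP on geometries from B3LYP-D3(BJ)/def2-SVP in the gas phase, and a barrier is counted from the separated molecules. Now take the barrier: from the ethyl member to the acetamido member the barrier in electronic energy above the separated molecules at ωB97M-V/def2-TZVP//B3LYP-D3(BJ)/def2-SVP in the gas phase goes down by 3.3 kcal/mol, from 16.2 kcal/mol to 12.9 kcal/mol.

Next, look at the two transition states. The bond orders are of Wiberg's kind, in the IAO basis, at B3LYP-D3(BJ)/def2-SVP. The group stands on C7. The bond to ask about now is C7-O8. C7-O8 stands at 31% of its change in bond order at the transition state of the acetamido member, and C7-O8 stands at 36% of its change in bond order at the transition state of the ethyl member.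

Now turn to C9-N3, at the other end of the diene. The two members are about the same in the mean share of their change in bond order that the two forming bonds have made and the share of its change in bond order that C9-N3 has made, all at the transition state.

Which of the two new bonds has come further in each member? At the transition state of the acetamido member, C9-N3 is further along than C7-O8. At the transition state of the ethyl member, C7-O8 is less advanced than C9-N3.

How evenly do the two bonds change? The synchronicity at the transition state of the ethyl member, 0.66, is larger than that at the transition state of the acetamido member, 0.56.

And where on the path does the saddle point sit? The transition state is central in both members.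

Where does each step end? The reaction energy in electronic energy between the separate, relaxed molecules of the two sides at ωB97M-V/def2-TZVP//B3LYP-D3(BJ)/def2-SVP in the gas phase for the ethyl member, -9.5 kcal/mol, and that for the acetamido member, -9.7 kcal/mol, are about the same.

Last, here is a second view of the two barriers: the barrier in electronic energy above the separated molecules at B3LYP-D3(BJ)/def2-SVP in the gas phase for the acetamido member, 7.5 kcal/mol, is lower than that for the ethyl member, 11.1 kcal/mol.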